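Two bonds have to break in `CC(C)(C)C[C@:5]1(F)[N:7]=[N:2]1>>CC(C)(C)C[C:5]F.[N:7]#[N:2]`, C5-N7 and C5-N2, and no pair of atoms that stands apart on the left is newly joined on the right. As drawn, from left to right, this step is a loss of dinitrogen from a diazirine to a carbene. The molecule on the left is a diazirine, a three-membered ring of one carbon and two nitrogen atoms. Its ring carbon, C5, is bonded to N7 and N2, to a fluorine atom and to a neopentyl group, whose methylene carbon carries a tert-butyl group. N7 and N2 are joined to each other by a double bond as drawn and carry no other substituent. Two molecules stand on the right. One is the carbene, in which C5 has just two neighbours, the fluorine atom and the methylene carbon. The other is dinitrogen, made of N7 and N2 alone, with a triple bond drawn between them. No formal charge is drawn on any atom on either side. One set of geometries, optimised at B3LYP-D3(BJ)/def2-SVP, serves both levels; a reaction energy is the difference between the separate, relaxed molecules of the two sides; electronic energies in the gas phase are used throughout. This step's reaction energy reads 14.0 kcal/mol at B3LYP-D3(BJ)/def2-SVP and 6.0 kcal/mol at B3LYP-D3(BJ)/def2-TZVP; the shift is -8.0 kcal/mol. Among the 107 steps counted for this class, the shift has a median of -7.9 kcal/mol, eight of ten from -8.5 kcal/mol to -7.2 kcal/mol; this step, one of those counted, lies inside that span. For a further step in this class, the class's rule gives that step's reaction energy at B3LYP-D3(BJ)/def2-TZVP as the one at B3LYP-D3(BJ)/def2-SVP less 7.9 kcal/mol; 0.7 kcal/mol is the margin, as far as that span reaches from the median; the margin tells how well the one level can stand in for the other in this class, not how accurate either is. Worked on this step, 14.0 kcal/mol less 7.9 kcal/mol makes 6.1 kcal/mol; at B3LYP-D3(BJ)/def2-TZVP the calculation gives 6.0 kcal/mol; the two values lie 0.1 kcal/mol apart, inside the margin.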